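The cyclopropyl member: `C[SiH:7](C)[O:3]/[CH:1]=[CH:8]\[CH:6]=[N:2]\C1CC1>>C[SiH:7](C)[N:2](C1CC1)/[CH:6]=[CH:8]\[CH:1]=[O:3]`. The dimethoxymethyl member: `COC(OC)/[N:2]=[CH:6]/[CH:8]=[CH:1]\[O:3][SiH:7](C)C>>COC(OC)[N:2](/[CH:6]=[CH:8]\[CH:1]=[O:3])[SiH:7](C)C`. As drawn, from left to right, either reaction is a 1,5-shift of a silyl group from oxygen to nitrogen.

The single change between the two structures is the group on N2: a three-membered carbon ring, joined through one ring carbon, in the cyclopropyl member, and a carbon bearing two methoxy groups and one hydrogen in the dimethoxymethyl member. Apart from that group, each reactant is the same open chain of O3, C1, C8, C6 and N2, with a silyl enol ether at one end and an imine at the other. C1 and C8 share a double bond, as do C6 and N2, and O3 carries Si7, a silicon with two methyl groups and one hydrogen. In both reactions N2-Si7 forms and O3-Si7 breaks. Within the chain, C1-O3 rises to a double bond, C6-C8 rises to a double bond, N2-C6 drops to a single bond and C8-C1 drops to a single bond. The varied group stands directly on N2, an atom that takes on a new bond, and none of the group's own bonds forms or breaks. In each product N2 is bonded to Si7, C6 and the varied group, C6 and C8 share the double bond, and the chain ends in an aldehyde at C1, with O3 as its carbonyl oxygen.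

Each structure is the one optimised in the gas phase, with the solvent model added by a single-point calculation; every barrier below is an electronic energy at B3LYP-D3(BJ)/def2-SVP; at 1.0 kcal/mol or less a gap counts as too close to call; either member's barrier starts from the reactant at its lowest located minimum. The barriers in the gas phase are 6.0 kcal/mol for the cyclopropyl member and 4.6 kcal/mol for the dimethoxymethyl member: the dimethoxymethyl member has the lower barrier, by 1.4 kcal/mol. In a conductor-like polarizable continuum model of toluene the barrier is 6.7 kcal/mol for the cyclopropyl member and 4.3 kcal/mol for the dimethoxymethyl member; the gap is 2.4 kcal/mol, and the lower barrier is the dimethoxymethyl member's. The change from the gas phase to the conductor-like model of toluene moves the cyclopropyl member's barrier by +0.7 kcal/mol and the dimethoxymethyl member's by -0.3 kcal/mol; the gap, the dimethoxymethyl member's barrier less the cyclopropyl member's, goes from -1.4 kcal/mol to -2.4 kcal/mol: a move of 1.0 kcal/mol. Over 64 counted pairs, made of 57 reactions of this class, a gap moves by 0.8 kcal/mol in the median where a barrier moves by 0.6 kcal/mol (sizes alone), and by 1.3 kcal/mol or less in eight pairs of ten; where the gap is called in the gas phase, in 38 pairs, the order holds in the conductor-like model of toluene in 32, turns in none and is too close to call in 6; the class's count takes in this pair too. As for a further pair of this class, carry the gap over from the gas phase to the conductor-like model of toluene unchanged and allow 1.3 kcal/mol, which covers eight cases of ten; the barriers themselves move no further in this class: 0.6 kcal/mol in the median against 0.8 kcal/mol; these numbers are on the change of medium alone, not on how true the continuum model is. The gap of this pair moves by 1.0 kcal/mol, which lies within the 1.3 kcal/mol that covers eight cases of ten; the dimethoxymethyl member has the lower barrier in the gas phase and in the conductor-like model of toluene alike: the order holds.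

How often such an estimate holds was counted on some computed cases of the class; for further cases it may hold less often.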